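`C[C:5](C)=[S+:2][O-:6].COC(OC)[C:7]#[C:8]C`

The bonds of this step change in a ring of five reacting atoms at the saddle point, C5, S2, O6, C7 and C8, and the reaction as drawn is `C[C:5](C)=[S+:2][O-:6].COC(OC)[C:7]#[C:8]C>>COC(OC)[C:7]1=[C:8](C)[C:5](C)(C)[S:2][O:6]1`. The step drawn here, read from left to right, is a 1,3-dipolar cycloaddition of a sulfine (a thiocarbonyl oxide) to an alkyne. On the left, C5 carries two methyl groups and is doubly bonded to S2, which bears a positive formal charge, and O6 on S2 bears a negative one. In the other molecule, C7 and C8 are joined by a triple bond; C8 carries a methyl group, and C7 carries a carbon with two methoxy groups. Reading across to the right, C5-C8 is a new bond and O6-C7 is a new bond. C5-S2 drops to a single bond, C8-C7 drops to a double bond, and the drawn product has no formal charges.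

The saddle point and the minima on both sides were optimised at B3LYP-D3(BJ)/def2-SVP, and each further level in this discussion is a single point on those geometries. Three questions are open. How high is the barrier at the level of the geometry? How far does that number differ at each further level, with the structures left as they stand? And what becomes of the reaction energy? Energies are given in electronic energy at B3LYP-D3(BJ)/def2-SVP in the gas phase, unless something else is named, and a barrier is counted from the separated molecules. For the step as drawn, the calculation finds a barrier of 15.3 kcal/mol in electronic energy above the separated molecules at B3LYP-D3(BJ)/def2-SVP in the gas phase. The whole step comes with a reaction energy of -57.6 kcal/mol in electronic energy between the separate, relaxed molecules of the two sides at B3LYP-D3(BJ)/def2-SVP in the gas phase.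

The first single point keeps the functional of the geometry and exchanges the basis set. It yields a barrier of 15.0 kcal/mol in electronic energy above the separated molecules at B3LYP-D3(BJ)/6-31G(d)//B3LYP-D3(BJ)/def2-SVP in the gas phase. The step then comes with a reaction energy of -56.1 kcal/mol in electronic energy between the separate, relaxed molecules of the two sides at B3LYP-D3(BJ)/6-31G(d)//B3LYP-D3(BJ)/def2-SVP in the gas phase. Going from B3LYP-D3(BJ)/def2-SVP to B3LYP-D3(BJ)/6-31G(d)//B3LYP-D3(BJ)/def2-SVP, in electronic energy in the gas phase, moves the barrier, counted from the separated molecules, by 0.3 kcal/mol, which counts as about the same.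

The next single point keeps that basis set and exchanges the functional. Here the computed result is a barrier of 18.2 kcal/mol in electronic energy above the separated molecules at M06-2X/6-31G(d)//B3LYP-D3(BJ)/def2-SVP in the gas phase. Beside it stands a reaction energy of -62.3 kcal/mol in electronic energy between the separate, relaxed molecules of the two sides at M06-2X/6-31G(d)//B3LYP-D3(BJ)/def2-SVP in the gas phase. Going from B3LYP-D3(BJ)/def2-SVP to M06-2X/6-31G(d)//B3LYP-D3(BJ)/def2-SVP, in electronic energy in the gas phase, raises the barrier, counted from the separated molecules, by 2.9 kcal/mol.

The last single point has another functional and another basis set. On those same geometries it yields a barrier of 25.1 kcal/mol in electronic energy above the separated molecules at ωB97M-V/def2-TZVP//B3LYP-D3(BJ)/def2-SVP in the gas phase. The step then comes with a reaction energy of -46.8 kcal/mol in electronic energy between the separate, relaxed molecules of the two sides at ωB97M-V/def2-TZVP//B3LYP-D3(BJ)/def2-SVP in the gas phase. Going from B3LYP-D3(BJ)/def2-SVP to ωB97M-V/def2-TZVP//B3LYP-D3(BJ)/def2-SVP, in electronic energy in the gas phase, raises the barrier, counted from the separated molecules, by 9.8 kcal/mol.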